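Notes on this step, for later use. In `O=c1o[cH:7][cH:5][cH:3][cH:6]1`, C6 stands next to the carbonyl carbon and C7 stands next to the ring oxygen, with C3 and C5 between them. In `COC[C:4](C)=[CH2:9]`, C4 carries a methyl group and a methoxymethyl group, and C9 is a methylene end.

The step as drawn: `O=c1o[cH:7][cH:5][cH:3][cH:6]1.COC[C:4](C)=[CH2:9]>>COC[C@@:4]1(C)[C@@H:7]2OC(=O)[C@@H:6]([CH:3]=[CH:5]2)[CH2:9]1`.

As drawn, from left to right, this step is a Diels-Alder reaction of a 2-pyrone with an alkene.

Reading the two sides, two bonds form: C6-C9 and C7-C4. The carbon next to the carbonyl carbon is joined to the methylene end, and the carbon next to the ring oxygen is joined to the carbon with the two groups. C3-C5 rises to a double bond. C6-C3 drops to a single bond, C5-C7 drops to a single bond, and C9-C4 drops to a single bond.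

The saddle point and the minima on both sides were optimised at B3LYP-D3(BJ)/def2-SVP, and each other level here is a single point on those structures. The level here is B3LYP-D3(BJ)/def2-SVP in the gas phase and the kind of energy electronic energy, save where another is named; a barrier is measured from the separated molecules.

How high is the barrier at each level? What is the reaction energy at each? And how far does each barrier lie from the one at the geometry's own level?

The calculation starts with a 14.5 kcal/mol barrier at B3LYP-D3(BJ)/def2-SVP in the gas phase, in electronic energy, above the separated molecules. The first single point gives a 26.5 kcal/mol barrier at B3LYP/def2-SVP//B3LYP-D3(BJ)/def2-SVP in the gas phase, in electronic energy, above the separated molecules. The next one gives an 11.9 kcal/mol barrier at PBE0-D3(BJ)/def2-SVP//B3LYP-D3(BJ)/def2-SVP in the gas phase, in electronic energy, above the separated molecules. After that comes a 16.3 kcal/mol barrier at M06-2X/6-311+G(d,p)//B3LYP-D3(BJ)/def2-SVP in the gas phase, in electronic energy, above the separated molecules. The last two levels share one functional and differ in basis set. The first of this pair gives a 17.7 kcal/mol barrier at ωB97X-D/def2-SVP//B3LYP-D3(BJ)/def2-SVP in the gas phase, in electronic energy, above the separated molecules. The second gives a 20.0 kcal/mol barrier at ωB97X-D/6-311+G(d,p)//B3LYP-D3(BJ)/def2-SVP in the gas phase, in electronic energy, above the separated molecules.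

Now the reaction energies, taken in the same sequence. The computed starting point is a -27.0 kcal/mol reaction energy at B3LYP-D3(BJ)/def2-SVP in the gas phase, in electronic energy, between the separate, relaxed molecules of the two sides. Next stands a -16.6 kcal/mol reaction energy at B3LYP/def2-SVP//B3LYP-D3(BJ)/def2-SVP in the gas phase, in electronic energy, between the separate, relaxed molecules of the two sides. Then comes a -37.1 kcal/mol reaction energy at PBE0-D3(BJ)/def2-SVP//B3LYP-D3(BJ)/def2-SVP in the gas phase, in electronic energy, between the separate, relaxed molecules of the two sides. The following single point gives a -31.4 kcal/mol reaction energy at M06-2X/6-311+G(d,p)//B3LYP-D3(BJ)/def2-SVP in the gas phase, in electronic energy, between the separate, relaxed molecules of the two sides. The final pair opens with a -35.0 kcal/mol reaction energy at ωB97X-D/def2-SVP//B3LYP-D3(BJ)/def2-SVP in the gas phase, in electronic energy, between the separate, relaxed molecules of the two sides. It closes with a -31.2 kcal/mol reaction energy at ωB97X-D/6-311+G(d,p)//B3LYP-D3(BJ)/def2-SVP in the gas phase, in electronic energy, between the separate, relaxed molecules of the two sides.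

Back to the barrier, for the shifts, once more in that sequence. Starting with the dispersion term, at B3LYP-D3(BJ)/def2-SVP, in electronic energy, the D3(BJ) dispersion term lowers the barrier, counted from the separated molecules, by 12.0 kcal/mol. For the next single point, with B3LYP-D3(BJ)/def2-SVP as the reference, PBE0-D3(BJ)/def2-SVP//B3LYP-D3(BJ)/def2-SVP gives a barrier, counted from the separated molecules, that is 2.6 kcal/mol lower, in electronic energy in the gas phase. For the one after it, with B3LYP-D3(BJ)/def2-SVP as the reference, M06-2X/6-311+G(d,p)//B3LYP-D3(BJ)/def2-SVP gives a barrier, counted from the separated molecules, that is 1.8 kcal/mol higher, in electronic energy in the gas phase. Within the final pair, with B3LYP-D3(BJ)/def2-SVP as the reference, ωB97X-D/def2-SVP//B3LYP-D3(BJ)/def2-SVP gives a barrier, counted from the separated molecules, that is 3.2 kcal/mol higher, in electronic energy in the gas phase. And for the last entry of these notes, with B3LYP-D3(BJ)/def2-SVP as the reference, ωB97X-D/6-311+G(d,p)//B3LYP-D3(BJ)/def2-SVP gives a barrier, counted from the separated molecules, that is 5.5 kcal/mol higher, in electronic energy in the gas phase.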